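`c1ccc([N+:2](=[CH2:9])[O-:6])cc1.CC(=O)N[CH:8]=[CH2:4]`

Five atoms make the ring I have to watch: C9, N2, O6, C4 and C8. I write the reaction down before anything else: `c1ccc([N+:2](=[CH2:9])[O-:6])cc1.CC(=O)N[CH:8]=[CH2:4]>>CC(=O)N[C@H:8]1[CH2:9][N:2](c2ccccc2)[O:6][CH2:4]1`. As drawn, from left to right, this step is a 1,3-dipolar cycloaddition of a nitrone to an alkene.

I take the left side apart. The nitrone is `[CH2:9]=[N+:2]([O-:6])c1ccccc1`. N2 carries the phenyl ring and the positive charge. It is doubly bonded to the methylene carbon C9 and singly bonded to O6, which carries the negative charge. The alkene is `[CH2:4]=[CH:8]NC(C)=O`. C8 carries the acetamido group through its nitrogen and is doubly bonded to the terminal carbon C4.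

Now the right side, `CC(=O)N[C@@H:8]1[CH2:4][O:6][N:2](c2ccccc2)[CH2:9]1`. I walk round its ring: N2 to C9, C9 to C8, C8 to C4, C4 to O6, O6 back to N2. That is a ring of five atoms, and the phenyl ring stays on N2 while the acetamido group stays on C8.

I commit to the bookkeeping. Two bonds form: C9-C8 and O6-C4. C9-N2 drops to a single bond. C8-C4 drops to a single bond. N2 and O6 stay joined on both sides of the arrow. The calculation has the transition state exo, with the acetamido group as the reference.

Before I ask about the path, I fix my terms. The setting, unless another is named: electronic energy, B3LYP-D3(BJ)/def2-SVP, the gas phase, with a barrier measured from the complex of the two partners. Bond orders are Wiberg bond orders in the IAO basis and charges are IAO charges.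

I want the saddle point next. Where does the transition state lie? The transition state lies at 52% of the stretch of the path in which the bonds change. How high does it stand? The calculation gives a barrier that comes to 15.7 kcal/mol above the complex of the two partners, in electronic energy at B3LYP-D3(BJ)/def2-SVP in the gas phase. Beside it stands a barrier that comes to 18.4 kcal/mol above the complex of the two partners, in electronic energy at ωB97M-V/def2-TZVP//B3LYP-D3(BJ)/def2-SVP in the gas phase. And how far have the bond changes come there? Judged by how far the bond changes have come, the transition state is early. Along the path the bonds change in one stage.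

At the saddle point I look at C9-C8 and O6-C4. 52% of the way along the stretch of the path in which the bonds change, the electronic energy at B3LYP-D3(BJ)/def2-SVP in the gas phase lies 15.7 kcal/mol above the complex of the two partners; C9-C8 measures 2.15 Å (bond order 0.40), O6-C4 measures 2.10 Å (0.37).

I stay with C9-C8 and O6-C4 to the close of the stretch. 100% of the way along that stretch, the energy lies at -16.5 kcal/mol; C9-C8 measures 1.60 Å (bond order 0.93), O6-C4 measures 1.55 Å (0.90). The path goes on beyond the point at 100% of that stretch: the energy there is still 6.4 kcal/mol above the minimum at the product end of the path. The calculation puts the step at a reaction energy of -22.9 kcal/mol between the minima at the two ends of the path, in electronic energy at B3LYP-D3(BJ)/def2-SVP in the gas phase.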